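`CC[C@H:1]1[CH2:4][CH:9]=[N:5]1`

C4-C1 breaks, N5-C1 rises to a double bond, C4-C9 rises to a double bond and C9-N5 drops to a single bond, in the step `CC[C@H:1]1[CH2:4][CH:9]=[N:5]1>>CC/[CH:1]=[N:5]/[CH:9]=[CH2:4]`.

The starting material, `CC[C@H]1CC=N1`, is a four-membered ring of three carbons and one nitrogen, with one double bond in the ring and one ethyl group on it. With its labels it is `CC[C@H:1]1[CH2:4][CH:9]=[N:5]1`. Going round the ring, C1 is the saturated carbon on nitrogen: it carries the ethyl group and one hydrogen, and it is the one stereocentre of the molecule. Its other ring neighbour is C4, a methylene carbon with two hydrogens. Next comes C9, which carries one hydrogen and is the carbon of the drawn double bond to nitrogen. N5 closes the ring, bears no hydrogen and has C1 and C9 as neighbours. The ethyl group is the only substituent, so C4, C9 and N5 carry nothing but their hydrogens.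

The product, `[CH2:4]=[CH:9]/[N:5]=[CH:1]/CC`, is an open chain with the nitrogen inside it and two double bonds, one on either side of N5 as the chain is drawn, with the second of them one atom further along. Its labels are `CC/[CH:1]=[N:5]/[CH:9]=[CH2:4]`. The ethyl group stays on C1, which keeps its hydrogen and is now a carbon double-bonded to nitrogen, so the stereocentre is gone. The ethyl group and C9 are drawn on opposite sides of the double bond at C1. C4 keeps both of its hydrogens and becomes the methylene end of the chain, and C9 keeps its hydrogen and stands between C4 and N5. Every atom of the ring stays in the chain, in the order C1, N5, C9, C4.

For this reaction's class there is a card, counted over 46 reactions that we computed ourselves; as drawn, each is a four-electron ring opening of a 1-azetine, and each has a path that joins its two ends; all of them are computed here along the path that forms the new carbon-nitrogen double bond in the (E) form, and start from a 1-azetine with a group at position 4, the saturated carbon on nitrogen. At ωB97M-V/def2-TZVP//B3LYP-D3(BJ)/def2-SVP in the gas phase, all energies are electronic; a barrier counts from the minimum at the reactant end of the path. From 26.7 kcal/mol to 34.4 kcal/mol run the middle eight tenths of the card's barriers; the median of all is 30.6 kcal/mol. As an estimate for a member left out, the median of the others has a mean absolute error of 2.3 kcal/mol; for 59% of the members it lies within two kcal/mol. Left out in its turn, this reaction is given 30.6 kcal/mol. Calculated, the barrier is 34.5 kcal/mol. Among the card's barriers this one lies at the upper edge of the span that holds eight of ten. At 3.9 kcal/mol too low, the estimate's miss is larger than the card's mean error of 2.3 kcal/mol. At the saddle point, for C4-C1 the card's middle eight tenths run from 2.06 Å to 2.11 Å, the card's estimate is 2.09 Å, the calculated length 2.11 Å. As judged by how far its bonds have changed, the saddle point is central.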